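Take the two molecules as drawn and look at what sits on each reacting atom. On the left stands `C[N-:3][N+:1]#[C:8]c1ccccc1F`. Three of its atoms matter to you: N3, N1 and C8. N3 carries a methyl group and a formal minus sign. N1, in the middle, carries a formal plus sign and no substituent at all. C8 is joined to N1 by a triple bond as drawn, and it bears a phenyl ring with a fluorine on the ring carbon next to the point of attachment. The other molecule is `C1C[C:9](=[O:2])C1`. What does it offer you? A carbonyl group, with O2 doubly bonded to C9, and two methylene groups flanking C9. That ketone is a four-membered ring.

Now put the two side by side: `C[N-:3][N+:1]#[C:8]c1ccccc1F.C1C[C:9](=[O:2])C1>>C[N:3]1[N:1]=[C:8](c2ccccc2F)[O:2][C:9]12CCC2`. As drawn, from left to right, this step is a 1,3-dipolar cycloaddition of a nitrile imine to a carbonyl group. Keep one convention in mind while you read the bonds: the bond orders are of Wiberg's kind, in the IAO basis. Two bonds form, C8-O2 and N3-C9. O2-C9 drops to a single bond. C8-N1 is drawn triple on the left and double on the right. The product, `C[N:3]1[N:1]=[C:8](c2ccccc2F)[O:2][C:9]12CCC2`, has a new five-membered ring. C9 is the atom it shares with the four-membered ring.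

For the walk along the path, energies are given in electronic energy at B3LYP-D3(BJ)/def2-SVP in the gas phase and a barrier is counted from the complex of the two partners, unless something else is named. Start from the left of the arrow. You need a landmark. Where does the transition state lie? 45% of the stretch of the path in which the bonds change lies before the transition state. With your eye on C8 and O2, and on N3 and C9, note that the point at 45% of the stretch of the path in which the bonds change has an electronic energy at B3LYP-D3(BJ)/def2-SVP in the gas phase of 11.4 kcal/mol above the complex of the two partners, with 2.10 Å for C8-O2 (bond order 0.24), 2.14 Å for N3-C9 (0.33). How far have the two forming bonds, C8-O2 and N3-C9, come at the transition state? The two forming bonds have made 28% of their change in bond order at the transition state, on average: by that measure (under 40% early, over 60% late) it is early; where it lies on the way, in per cent of the stretch, is another measure. And how high is the climb to this arrangement of C8, O2, N3 and C9? The calculation finds a barrier that comes to 11.4 kcal/mol above the complex of the two partners, in electronic energy at B3LYP-D3(BJ)/def2-SVP in the gas phase. Beside it stands a barrier that comes to 11.5 kcal/mol above the complex of the two partners, in electronic energy at ωB97M-V/def2-TZVP//B3LYP-D3(BJ)/def2-SVP in the gas phase. The path has a single stage.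

Now stay with the same four atoms, C8, O2, N3 and C9, and walk on toward the right of the arrow: the point at 73% of the stretch of the path in which the bonds change has an electronic energy at B3LYP-D3(BJ)/def2-SVP in the gas phase of 1.5 kcal/mol below the complex of the two partners, with 1.76 Å for C8-O2 (bond order 0.66), 1.82 Å for N3-C9 (0.69). The point at 73% of that stretch is not the path's end: its energy stands 39.0 kcal/mol above the minimum at the product end of the path. The step has a reaction energy that comes to -40.5 kcal/mol between the minima at the two ends of the path, in electronic energy at B3LYP-D3(BJ)/def2-SVP in the gas phase.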